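`C[CH:4]([N:7](N)[O:1]N)[CH3:6]>>C[C@H:4]([O:1]N)[N:7](N)[CH3:6]` Of the three places along the path, at which is the oxygen atom that links the central nitrogen to its outer amino group most negative?

As drawn, the reactant is an isopropyl group on a nitrogen that also holds an amino group and an aminooxy group; in the product a methyl group sits on that nitrogen and the aminooxy group on carbon. C6-N7 and C4-O1 form, C4-C6 and N7-O1 break, in a ring of four reacting atoms.

Atom by atom, the IAO charge, at B3LYP-D3(BJ)/def2-SVP, in e at the reactant end of the path, then at the transition state, then at the product end: C6 -0.38, -0.44, -0.27; C4 0.01, 0.14, 0.19; O1 -0.27, -0.56, -0.34; N7 0.01, -0.05, -0.16.

O1 is the oxygen of the aminooxy group, bonded to an amino nitrogen on both sides of the drawing, and at the transition state O1 is more negative than at the reactant end of the path, by 0.29 e, and than at the product end, by 0.22 e. C4 is the methine carbon of the isopropyl group, next to N7 and bearing one methyl group that stays in place; in the calculation, the largest shift toward positive charge among the labelled atoms on the way to the transition state is C4's: 0.13 e. Signs left aside, there is more charge on the labelled atoms at the transition state than at the reactant end of the path or at the product end.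

Once more in the order reactant end of the path, transition state, product end, the bonds that change have these Wiberg orders (IAO basis, at B3LYP-D3(BJ)/def2-SVP): C6-N7 0.01, 0.28, 1.02; C4-O1 0.02, 0.29, 0.92; C4-C6 1.01, 0.34, 0.00; N7-O1 0.93, 0.09, 0.05.

N7-O1 joins the central nitrogen to the aminooxy oxygen, while C6-N7 joins the migrating methyl carbon to that same nitrogen; at the transition state N7-O1, which breaks, has gone through 96% of its change in bond order, the most among the bonds that form or break, and C6-N7, which forms, through 26%, the least. Reactant end of the path, transition state, product end: in that order, the sum of the Wiberg orders of the changing bonds that end at one atom: O1 (C4-O1 and N7-O1): 0.95, 0.38, 0.97, the transition state's the lowest of the three; C4 (C4-O1 and C4-C6): 1.03, 0.63, 0.92, the transition state's the lowest of the three. Lowest at the transition state, by 0.10 or more against both ends, in 95, neither lowest nor highest by that much in 5, highest in 0: that is how the sum of the orders of an atom's changing bonds stands in every 100 labelled atoms, in the steps computed for this set as this one was, that have two or more such bonds and are more negative at the transition state than at either end of the path; O1 is among the 95 with the lowest sum at the transition state.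

For this exchange of a methyl group and an aminooxy group between C4 and N7, the computed path has a barrier of 77.5 kcal/mol in electronic energy above the minimum at the reactant end of the path at ωB97M-V/def2-TZVP//B3LYP-D3(BJ)/def2-SVP in the gas phase.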